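In `Fc1ccc(C[C:3]#[CH:6])cc1.C[B:9](C)[Cl:8]>>C[B:9](C)/[C:3](Cc1ccc(F)cc1)=[CH:6]\[Cl:8]`, two bonds have to be made, C3-B9 and C6-Cl8, and one has to be broken, B9-Cl8. As drawn, from left to right, this step is a haloboration of an alkyne, boron and the halogen adding to one side over four centres. What can be read off the drawing alone? On the left, C3 and C6 are the two alkyne carbons: C3 carries the methylene group that leads to the fluorinated benzene ring, and C6 carries the terminal hydrogen. B9 carries two methyl groups and Cl8. On the right, B9 stands on C3, Cl8 stands on C6, and C3-C6 is drawn double where it was drawn triple. That much is certain from the structures, and the structures name no energy.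

What has to be known next is where any number comes from. The saddle point and the minima on both sides were optimised at B3LYP-D3(BJ)/def2-SVP in gas phase, and every other level named here is a single point on those structures. Three questions stand open. How high is the barrier at the level of the optimisation? What separates the two sides in energy? And how far does each number differ once another level is applied?

The level is B3LYP-D3(BJ)/def2-SVP in the gas phase, the energies are given in electronic energy and a barrier is counted from the separated molecules, unless something else is named. The step has to cross a barrier of 16.3 kcal/mol in electronic energy above the separated molecules at B3LYP-D3(BJ)/def2-SVP in the gas phase. Between its two sides the calculation finds a -14.5 kcal/mol reaction energy in electronic energy between the separate, relaxed molecules of the two sides at B3LYP-D3(BJ)/def2-SVP in the gas phase.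

A sceptic stops here, since these two numbers belong to one level. What does a second level say? Take the basis set alone: B3LYP-D3(BJ)/6-31G(d) has the functional of the optimisation and a different basis set. Its single point yields a barrier of 15.1 kcal/mol in electronic energy above the separated molecules at B3LYP-D3(BJ)/6-31G(d)//B3LYP-D3(BJ)/def2-SVP in the gas phase. Going from B3LYP-D3(BJ)/def2-SVP to B3LYP-D3(BJ)/6-31G(d)//B3LYP-D3(BJ)/def2-SVP, in electronic energy in the gas phase, lowers the barrier, counted from the separated molecules, by 1.2 kcal/mol. For the two sides the same single point yields a -16.6 kcal/mol reaction energy in electronic energy between the separate, relaxed molecules of the two sides at B3LYP-D3(BJ)/6-31G(d)//B3LYP-D3(BJ)/def2-SVP in the gas phase.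

Now exchange the functional and keep that basis set, which brings in M06-2X/6-31G(d). What barrier stands there? This single point has a barrier of 18.6 kcal/mol in electronic energy above the separated molecules at M06-2X/6-31G(d)//B3LYP-D3(BJ)/def2-SVP in the gas phase. Going from B3LYP-D3(BJ)/def2-SVP to M06-2X/6-31G(d)//B3LYP-D3(BJ)/def2-SVP, in electronic energy in the gas phase, raises the barrier, counted from the separated molecules, by 2.3 kcal/mol. The two sides come out with a -13.5 kcal/mol reaction energy in electronic energy between the separate, relaxed molecules of the two sides at M06-2X/6-31G(d)//B3LYP-D3(BJ)/def2-SVP in the gas phase.

One level remains, whose name differs from that of the optimisation in functional and in basis set alike. What number does it put on this saddle point? Here the calculation has a barrier of 20.6 kcal/mol in electronic energy above the separated molecules at ωB97X-D/def2-TZVP//B3LYP-D3(BJ)/def2-SVP in the gas phase. Its two sides stand at a -13.0 kcal/mol reaction energy in electronic energy between the separate, relaxed molecules of the two sides at ωB97X-D/def2-TZVP//B3LYP-D3(BJ)/def2-SVP in the gas phase. Going from B3LYP-D3(BJ)/def2-SVP to ωB97X-D/def2-TZVP//B3LYP-D3(BJ)/def2-SVP, in electronic energy in the gas phase, raises the barrier, counted from the separated molecules, by 4.3 kcal/mol.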